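In `CC(C)(C)[C:9](=[CH2:7])[CH2:6][Se@@:4](C)=[O:2]>>CC(C)(C)[C:9]([CH2:7][O:2][Se:4]C)=[CH2:6]` a tert-butyl group sits on C9, the middle atom of the three-carbon chain formed by C6, C9 and C7. C9 has two other neighbours: the terminal methylene C7, joined to it by a double bond, and the methylene C6, joined to it by a single bond. Both chain ends carry hydrogens and no other substituent. C6 is attached to selenium. Se4 bears C6, a methyl group and the doubly bonded oxygen O2, which makes the reactant a selenoxide, and Se4 is drawn with a defined configuration. The reaction carries the selenium-oxygen unit from one end of the chain to the other. At C7 the new bond C7-O2 forms, and C6-Se4 breaks in the same step. At the transition state, C6, C9, C7, O2 and Se4 make up a ring of five atoms. Within this ring, C9-C6 rises to a double bond, while C7-C9 and Se4-O2 each drop to a single bond. The product is an open chain in which O2 stands between C7 and Se4, and C6 is now the terminal methylene. 33 reactions that we have computed ourselves make up a card (the numbers of one class's reactions, counted together) of this reaction's class: each is, as drawn, a [2,3]-sigmatropic rearrangement of an allylic sulfoxide or selenoxide (the Mislow-Evans type); they all start from allyl methyl selenoxide, or an allyl methyl selenoxide with a group on the middle carbon or an (E) group on the far end carbon of the allyl part. At ωB97M-V/def2-TZVP//B3LYP-D3(BJ)/def2-SVP in the gas phase, all energies are electronic; a barrier counts from the minimum at the reactant end of the path. From 14.9 kcal/mol to 19.0 kcal/mol run the middle eight tenths of the card's barriers; the median of all is 16.5 kcal/mol. How far the median of the others carries as an estimate, the members show: left out in turn and given it, they are missed by 1.3 kcal/mol on the mean; for 82% of them it lies within two kcal/mol. The estimate for this reaction is 16.6 kcal/mol: the median of the members beside it. For this reaction the calculation gives a barrier of 16.5 kcal/mol. Against the card's middle eight tenths this barrier lies inside the span. The estimate came out 0.1 kcal/mol too high, a miss smaller than the card's mean error of 1.3 kcal/mol. At the saddle point, C7-O2 spans 2.06 Å to 2.15 Å over the card's middle eight tenths, is estimated at 2.12 Å and calculated at 2.13 Å; C6-Se4 spans 2.42 Å to 2.60 Å over the card's middle eight tenths, is estimated at 2.50 Å and calculated at 2.52 Å.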